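The reaction as drawn is `CC(C)(O)[CH:1]=O.O[CH:8]=[CH2:9]>>CC(C)(O)[C:1](=O)[CH:8](O)[CH3:9]`. In the aldehyde, C1 carries the carbonyl oxygen and H1, and next to it sits a carbon with two methyl groups and a hydroxyl group. In the other partner, C8 carries a hydroxyl group and is double-bonded to C9, a methylene end. Comparing the two sides, H1 has to move from C1 to C9. The C1-H1 bond breaks and the C9-H1 bond forms, C8-C1 is a new bond, and C8-C9 drops to a single bond. C1 ends up as a ketone carbon, C8 keeps its hydroxyl group, and C9 becomes a methyl group.

At the saddle point the reacting atoms form a ring of four atoms: C1, H1, C9 and C8. The saddle point and the minima on both sides were optimised at B3LYP-D3(BJ)/def2-SVP, and every other level here is a single point on those structures. How high is this saddle point, and how much does the number change from level to level? I read a barrier with its level beside it.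

The level is B3LYP-D3(BJ)/def2-SVP in the gas phase and the energies are given in electronic energy, unless something else is named; a barrier is counted from the separated molecules. On that footing the step carries a barrier of 45.0 kcal/mol in electronic energy above the separated molecules at B3LYP-D3(BJ)/def2-SVP in the gas phase. Take the dispersion term away, on the same structures, and the step carries a barrier of 51.3 kcal/mol in electronic energy above the separated molecules at B3LYP/def2-SVP//B3LYP-D3(BJ)/def2-SVP in the gas phase. As a difference, at B3LYP-D3(BJ)/def2-SVP, in electronic energy, the D3(BJ) dispersion term lowers the barrier, counted from the separated molecules, by 6.3 kcal/mol. In one further single point on the same structures, the step carries a barrier of 47.1 kcal/mol in electronic energy above the separated molecules at ωB97M-V/def2-TZVP//B3LYP-D3(BJ)/def2-SVP in the gas phase. Set against B3LYP-D3(BJ)/def2-SVP, ωB97M-V/def2-TZVP//B3LYP-D3(BJ)/def2-SVP raises the barrier, counted from the separated molecules, by 2.1 kcal/mol, both in electronic energy in the gas phase.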